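`N#C[C:3]1=[CH:2][CH:7]=[CH:1]C1.C[C:9](c1ncco1)=[S:8]`

On the left, a cyano group sits on C3, one end of the diene in the five-membered ring of `N#C[C:3]1=[CH:2][CH:7]=[CH:1]C1`, and a methyl group and an oxazole ring sit on C9, the carbon of the carbon-sulfur double bond of `C[C:9](c1ncco1)=[S:8]`. The right side is the single molecule `C[C@:9]1(c2ncco2)[C@@H:1]2C[C@@:3](C#N)([CH:2]=[CH:7]2)[S:8]1`. As drawn, from left to right, this step is a hetero-Diels-Alder reaction of a diene with a thiocarbonyl compound. The diene runs from C3 through C2 and C7 to C1, and an unlabelled methylene carbon closes the five-membered ring between its two ends. The thiocarbonyl compound takes part through C9 and S8. Two bonds form: C1-C9 joins the other diene end to the thiocarbonyl carbon, and C3-S8 joins the cyano-bearing carbon to sulfur. C9-S8 drops to a single bond. C1-C7 and C2-C3 each drop to a single bond, and C7-C2 rises to a double bond. The new six-membered ring runs C1, C7, C2, C3, S8, C9, and the methylene carbon bridges it between C1 and C3, which makes the product bicyclic. C3 has no hydrogen on the product side, bearing the cyano group and S8. C9 has none either, bearing the methyl group, the oxazole ring, S8 and C1. C1, C3 and C9 are stereocentres in the product as drawn, each with its configuration given in the structure.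

In this class two molecules become one; the level is B3LYP-D3(BJ)/def2-SVP in the gas phase, for geometries and harmonic frequencies too; for both reaction energies the reactant side's energy is taken off the product side's: a difference between the separate, relaxed molecules of the two sides. In electronic energy the reaction energy is -16.7 kcal/mol, with zero-point energy -13.2 kcal/mol: this step's correction comes to +3.5 kcal/mol. Every vibration keeps some energy even at absolute zero, its zero-point energy, and the correction is the change of that energy; where two molecules join, part of their translation and rotation turns into new vibrations, which add to the product side's zero-point energy. Class aside, over 30,156 computed steps in which two molecules become one, none larger than 28 non-hydrogen atoms, the corrections centre on a median of +4.5 kcal/mol, with four in five between +3.4 kcal/mol and +5.6 kcal/mol; a step of an unknown class can go by the rule by the count of molecules: add 4.5 kcal/mol to its electronic reaction energy, with a margin of 1.1 kcal/mol. That margin comes from the classes counted, most of them cycloadditions, and holds less often outside them. In this class by itself 160 steps are counted: a median correction of +3.9 kcal/mol, with four in five from +3.1 kcal/mol to +4.7 kcal/mol; the step told here stands inside that range. The class's own rule puts the reaction energy with zero-point energy of a further step of the class at its electronic reaction energy plus 3.9 kcal/mol, margin 0.8 kcal/mol, and at least four in five of the counted corrections lie that near the median; a margin here is on the correction alone, not on the reaction energy's own accuracy. For this step the estimate by the count of molecules is -12.2 kcal/mol, the computed value -13.2 kcal/mol: 1.0 kcal/mol away, inside the count's margin of 1.1 kcal/mol. The class's rule on this step: -16.7 kcal/mol plus 3.9 kcal/mol gives -12.8 kcal/mol, which lies 0.4 kcal/mol from the computed -13.2 kcal/mol, inside the class's margin of 0.8 kcal/mol; of the two the class's rule lands nearer.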